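In `C[Si](C)(C)[CH:1]=[N+:2]=[N-:4].CC(=O)[C:9]#[CH:3]>>CC(=O)[C:9]1=[CH:3][C@H:1]([Si](C)(C)C)[N:2]=[N:4]1`, two bonds have to be made, C1-C3 and N4-C9, and none is broken outright. The step drawn here, read from left to right, is a 1,3-dipolar cycloaddition of a diazo compound to an alkyne. The diazo compound, `C[Si](C)(C)[CH:1]=[N+:2]=[N-:4]`, is trimethylsilyldiazomethane. Its reacting part is the chain of C1, N2 and N4. C1 carries one hydrogen and a trimethylsilyl group and is double-bonded to N2. N2 bears a formal positive charge and is double-bonded to the terminal nitrogen N4, which bears a formal negative charge. The alkyne, `CC(=O)[C:9]#[CH:3]`, is a terminal alkyne with an acetyl group. C3 and C9 are joined by a triple bond. C3 is the terminal carbon and carries one hydrogen, and C9 carries the acetyl group through that group's carbonyl carbon. The new bonds pair the two ends of the diazo chain with the two alkyne carbons: the silyl-bearing C1 joins the hydrogen-bearing C3, and the terminal nitrogen N4 joins the acetyl-bearing C9. In the same step, C1-N2 drops to a single bond and C3-C9 drops to a double bond. The link between N2 and N4 is drawn as a double bond on both sides of the arrow. At the saddle point, the reacting atoms C1, C3, C9, N4 and N2 form a ring of five atoms. The product, `CC(=O)[C:9]1=[CH:3][C@H:1]([Si](C)(C)C)[N:2]=[N:4]1`, is an uncharged five-membered ring of three carbons and two nitrogens, and its C1 is a stereocentre, drawn with one defined configuration. B3LYP-D3(BJ)/def2-SVP, gas phase, for energies, geometries and harmonic frequencies alike; in this class two molecules meet at the saddle point, and both barriers count from the separated molecules. Vibrations keep half a quantum each even at absolute zero: the zero-point energy; its change on the way to the saddle point goes into the barrier. In electronic energy 5.2 kcal/mol, with zero-point energy 6.3 kcal/mol: this reaction's correction comes to +1.1 kcal/mol. Over 227 counted reactions of the class: a median of +0.8 kcal/mol, +0.5 kcal/mol to +1.2 kcal/mol for four in five. For a further reaction of the class: its electronic barrier plus 0.8 kcal/mol, margin 0.4 kcal/mol: enough in at least four of five counted reactions. For this reaction the sum is 6.0 kcal/mol, the computed barrier 6.3 kcal/mol: a gap of 0.3 kcal/mol, inside the margin.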